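`N=[C:1](N)[NH2:7].[H]/[N:4]=[CH:3]/C(N)=O`

Which bonds have to be made and broken, C3-N7 and N4-C1 on one side and C1-N7 on the other, in `N=[C:1](N)[NH2:7].[H]/[N:4]=[CH:3]/C(N)=O>>[H]/N=[C:1](/N)[NH:4][CH:3](C(N)=O)[NH2:7]`, and how high is its barrier?

In this step two carbon-nitrogen bonds form, a carbon-nitrogen bond breaks and a carbon-nitrogen double bond becomes a single bond; the steps of its class, steps that start from two molecules, taken from a public data set and computed anew, all share this pattern of bonds between the same elements. The sorting looks at the changing bonds and at which of them share an atom, at nothing beyond in the molecules; the members hold up to 10 non-hydrogen atoms.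

Good question; let us read the two molecules one at a time. The first is guanidine, `N=[C:1](N)[NH2:7]`. Its central carbon, C1, carries three nitrogens: an imine nitrogen bearing one hydrogen, an amino group, and N7, a second amino group with two hydrogens. The second molecule is `[H]/[N:4]=[CH:3]/C(N)=O`, an imine of a small amide. Its N4 bears one hydrogen and is doubly bonded to C3, and C3 bears one hydrogen and a carboxamide group.

Now take the four reacting atoms in turn. C1-N7 breaks and C3-N7 forms, which places the amino nitrogen N7 on C3. N4-C1 forms in the same step, and C3-N4 drops to a single bond. At the saddle point, C1, N7, C3 and N4 form a ring of four atoms.

What is new in the product, `[H]/N=[C:1](/N)[NH:4][CH:3]([NH2:7])C(N)=O`, is an open chain joined through N4. N4 now bridges C1 and C3 and bears one hydrogen, C3 bears N7 as an amino group, and C1 bears N4 in place of N7.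

B3LYP-D3(BJ)/def2-SVP for energies, geometries and harmonic frequencies alike, ideal gases at 298.15 K and 1 atm each; in this class two molecules meet at the saddle point, and barriers count from the separated molecules. To the electronic barrier are added the changes in zero-point energy and thermal enthalpy and the entropy term, which is minus the temperature times the change in entropy. For this step the calculation gives 40.2 kcal/mol in electronic energy and 54.7 kcal/mol in free energy: its correction is +14.5 kcal/mol. At the saddle point the two partners travel and tumble as one body; the free motion that is lost shows in the entropy term, +14.1 kcal/mol by itself. Over 102 counted steps of the class: a median correction of +13.9 kcal/mol, +12.0 kcal/mol to +15.1 kcal/mol for four in five; this step's correction lies inside that range. With 13.9 kcal/mol added, the electronic barrier met the barrier in free energy within 1.9 kcal/mol in at least four of five counted steps; the same serves for a further step of the class. On this step the rule predicts 54.1 kcal/mol, the calculation finds 54.7 kcal/mol, 0.6 kcal/mol away, inside the margin.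

How often such an estimate holds was counted on some computed cases of the class; for further cases it may hold less often.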